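In `Brc1ccc(C[C:3]#[CH:6])cc1.Cl[B:7](Cl)[Cl:5]>>Cl[B:7](Cl)/[C:3](Cc1ccc(Br)cc1)=[CH:6]\[Cl:5]`, the bonds to be made are C3-B7 and C6-Cl5, and the bond to be broken is B7-Cl5. The step drawn here, read from left to right, is a haloboration of an alkyne, boron and the halogen adding to one side over four centres. One molecule on the left is a terminal alkyne, `[CH:6]#[C:3]Cc1ccc(Br)cc1`: a benzene ring carries a bromine atom and, para to it, a methylene group, and that methylene is bonded to C3. C3 is triple-bonded to C6, and C6 bears the terminal hydrogen. The other molecule on the left, `Cl[B:7](Cl)[Cl:5]`, is boron trichloride, in which B7 carries three chlorine atoms, Cl5 among them. On the right stands a single molecule, `[Cl:5]/[CH:6]=[C:3](/Cc1ccc(Br)cc1)[B:7](Cl)Cl`, an alkenyl dichloroborane. Cl5 passes from B7 to C6, where it stands beside the hydrogen of the alkyne terminus. B7 ends up bonded to two chlorine atoms and to C3. C3 bears B7 and the benzylic methylene, and C3-C6 is drawn as a double bond where the alkyne has a triple bond. The product is drawn with a defined alkene geometry: Cl5 stands cis to B7 and trans to the benzylic methylene, and the hydrogen on C6 stands cis to that methylene. Electronic energies in the gas phase are used throughout; one set of geometries, optimised at B3LYP-D3(BJ)/def2-SVP, serves both levels; reaction energies are differences between the separate, relaxed molecules of the two sides. This step's reaction energy reads -21.6 kcal/mol at B3LYP-D3(BJ)/def2-SVP and -17.7 kcal/mol at ωB97M-V/def2-TZVP: the reaction energy shifts by +3.9 kcal/mol. Among the 87 steps counted for this class, the shift has a median of +4.0 kcal/mol, eight of ten from +3.0 kcal/mol to +4.4 kcal/mol; this step, one of those counted, lies inside that span. With a further step of this class in hand, the reaction energy at ωB97M-V/def2-TZVP is estimated as the one at B3LYP-D3(BJ)/def2-SVP plus 4.0 kcal/mol, give or take 1.0 kcal/mol (how far that span reaches from its median); what the margin covers is the shift's spread among the counted steps, not the error of either level. Worked on this step, -21.6 kcal/mol plus 4.0 kcal/mol makes -17.6 kcal/mol; the calculation at ωB97M-V/def2-TZVP has -17.7 kcal/mol, 0.1 kcal/mol away, inside the margin; if the 4.0 kcal/mol is left out, the gap comes to 3.9 kcal/mol.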